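To the forecaster, the step was a hydrogen transfer within one molecule, expected to run coupled to the opening of a ring. The reactant `N[C:3]1([C:8](O)=[O:7])C[CH:2]1[CH3:6]` carries an amino group and a carboxyl group on C3 of a three-membered ring, and a methyl group, C6, on the neighbouring ring carbon C2. In the product `N[C:3](C[CH:2]=[CH2:6])=[C:8](O)[OH:7]` the former H6 sits on the oxygen O7. The drawn structures fix what must happen: C6-H6 breaks, O7-H6 forms, and the ring bond C3-C2 breaks. C2-C6 rises to a double bond, C8-C3 rises to a double bond, and C8-O7 drops to a single bond. The reacting atoms form a ring of six atoms at the transition state.

The forecaster reasoned that the barrier would be set by two costs paid in one motion. It reasoned that the bond from an unactivated methyl carbon to hydrogen would have to break while a carbon-carbon single bond was cleaved. The opening of the small ring and the amino group on C3 were expected to ease the climb, but the forecaster thought that this help would stay limited. For the hydrogen in flight, the forecaster pictured a position roughly midway between carbon and oxygen. It reasoned that the hydrogen would remain somewhat more attached to carbon, and it thought that the transfer to oxygen would trail slightly. The forecaster assumed that the bond changes would be synchronous and that the step would release little energy, so the transition state should stand centrally on the path.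

Geometry comes before energy. The bond to be made starts from nothing and ends with O7-H6 measuring 0.99 Å at the product end of the path. The optimised saddle point has O7-H6 measuring 1.18 Å at the transition state. On this distance, the forecast of 1.25 Å for O7-H6 was 0.07 Å too long, which counts as a hit. The bond that gives up the hydrogen begins with C6-H6 measuring 1.10 Å at the reactant end of the path, and at the top of the path the calculation finds C6-H6 measuring 1.58 Å at the transition state. The forecast of 1.35 Å for C6-H6 was 0.23 Å too short. The ring bond goes from C3-C2 measuring 1.53 Å at the reactant end of the path to C3-C2 measuring 2.05 Å at the transition state.

How high is the climb? A convention is needed here: unless something else is named, an energy here is an electronic energy at M06-2X/def2-TZVP on geometries from B3LYP-D3(BJ)/def2-SVP in the gas phase, and a barrier is counted from the minimum at the reactant end of the path. Other levels of theory can be set beside it on the same structures: keeping the structures of the saddle point and of the minima on both sides as B3LYP-D3(BJ)/def2-SVP gave them, the barrier in electronic energy above the minimum at the reactant end of the path in the gas phase is 68.3 kcal/mol at B3LYP-D3(BJ)/def2-SVP, 73.1 kcal/mol at ωB97M-V/def2-TZVP and 72.5 kcal/mol at M06-2X/def2-TZVP. For the height itself, the blind forecast of 42.0 kcal/mol for the barrier in electronic energy above the minimum at the reactant end of the path at M06-2X/def2-TZVP//B3LYP-D3(BJ)/def2-SVP in the gas phase was 30.5 kcal/mol too low. The two ends of the path are separated by a reaction energy of 22.7 kcal/mol in electronic energy between the minima at the two ends of the path at M06-2X/def2-TZVP//B3LYP-D3(BJ)/def2-SVP in the gas phase. The guess of a small release of energy does not hold at this level: the step is uphill.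

There remains the place of the saddle point on the path, which is read from bond orders; the bond orders are of Wiberg's kind, in the IAO basis and the charges are IAO charges, at B3LYP-D3(BJ)/def2-SVP. The computed structure shows an O7-H6 bond order of 0.51 at the transition state, a C6-H6 bond order of 0.35 and a C3-C2 bond order of 0.30. The guess that the hydrogen would remain more attached to carbon does not hold: it is more attached to oxygen. In terms of progress, on average the three forming and breaking bonds stand at 66% of their change in bond order. Along the path the bonds change in one stage. The blind forecast that the transition state would be central does not hold: the transition state is late.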